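`C/[N:9]=[C:3](\C)[O:4][C:5](=O)CC#N`

Start with what has to be made and broken: N9-C5 has to be made and O4-C5 has to be broken, and you can read both off the reaction as drawn, `C/[N:9]=[C:3](\C)[O:4][C:5](=O)CC#N>>C[N:9]([C:3](C)=[O:4])[C:5](=O)CC#N`. As drawn, from left to right, this step is a Mumm rearrangement.

Begin with the left side. You see C5 as the carbonyl carbon of an acyl group, which also carries a methylene carbon with the cyano group on it. O4 links C5 to C3. C3 holds a methyl group and is double-bonded to N9, and N9 carries a methyl group of its own. Now the right side. N9 holds C5, C3 and its methyl group, and O4 stands on C3 alone. So the acyl group has moved from O4 to N9. In the same step C3-O4 rises to a double bond and C3-N9 drops to a single bond.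

The drawing stops there. For the way between the two sides you need the calculation, and we will walk along the path from the reactant end to the product end. Keep two things open for the walk: the place of the transition state, and the order in which the bonds change.

A word on conventions: energies are given in electronic energy at B3LYP-D3(BJ)/def2-SVP in the gas phase, unless something else is named, and a barrier is counted from the minimum at the reactant end of the path. Also, by bond order is meant the Wiberg bond order in the IAO basis.

Put your finger on N9 and C5, and then on O4. 1% into the stretch of the path in which the bonds change, the electronic energy at B3LYP-D3(BJ)/def2-SVP in the gas phase stands at 2.5 kcal/mol above the minimum at the reactant end of the path; N9-C5 is 2.47 Å long (bond order 0.04), O4-C5 is 1.39 Å long (0.94).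

Stay with C5, the atom that N9 and O4 share.

Where does the transition state lie? The transition state lies at 36% of the stretch of the path in which the bonds change. How high does it stand? The calculation finds a barrier in electronic energy above the minimum at the reactant end of the path at B3LYP-D3(BJ)/def2-SVP in the gas phase that comes to 15.8 kcal/mol, and right beside it stands a barrier in electronic energy above the minimum at the reactant end of the path at ωB97M-V/def2-TZVP//B3LYP-D3(BJ)/def2-SVP in the gas phase that comes to 15.8 kcal/mol.

And the bonds, do they change together or one after the other? Along the path O4-C5 and N9-C5 change together. At the transition state, which of O4-C5 and N9-C5 has come further? At the transition state, O4-C5 and N9-C5 are about equally far along. How much of the change in bond order is done by then? The two forming and breaking bonds have made 43% of their change in bond order at the transition state, on average: by that measure (under 40% early, over 60% late) it is central; where it lies on the way, in per cent of the stretch, is another measure.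

Now go on beyond the transition state. Read N9-C5 and O4-C5 once more. 50% into the stretch of the path in which the bonds change, the electronic energy at B3LYP-D3(BJ)/def2-SVP in the gas phase stands at 7.2 kcal/mol above the minimum at the reactant end of the path; N9-C5 is 1.58 Å long (bond order 0.78), O4-C5 is 1.97 Å long (0.23). The point at 50% of that stretch is not the path's end: its energy stands 25.6 kcal/mol above the minimum at the product end of the path. The step comes with a -18.4 kcal/mol reaction energy in electronic energy between the minima at the two ends of the path at B3LYP-D3(BJ)/def2-SVP in the gas phase.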